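`F[C@H:8]([F:7])[CH2:3][SiH3:4]`

Look at the two carbons first. C8 carries two fluorines and one hydrogen, and its neighbour C3 is a methylene carrying the silyl group, whose silicon is Si4. So a fluorine and a silicon sit on adjacent carbons, and the two atoms are three bonds apart through the chain. The step as drawn is `F[C@H:8]([F:7])[CH2:3][SiH3:4]>>[F:7][SiH3:4].F[CH:8]=[CH2:3]`. The step drawn here, read from left to right, is a four-centre beta-elimination of a 2-substituted ethylsilane. Comparing the two sides, the fluorine F7 leaves carbon and ends up on silicon: Si4-F7 forms, while Si4-C3 and C8-F7 break. C3-C8 rises to a double bond. What remains of the chain is `C=CF`, and its partner is `F[SiH3]`.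

A synthetic chemist wants one figure for a step like this: how high is the barrier? But which figure goes in the notebook? Is it the bare electronic energy, or a quantity with the vibrations and the heat included? And at which point on the path does the count start?

Energies are given in electronic energy at ωB97M-V/def2-TZVP//B3LYP-D3(BJ)/def2-SVP in the gas phase, unless something else is named, and a barrier is counted from the reactant at its lowest located minimum. The calculation gives this step a barrier of 37.8 kcal/mol in electronic energy above the reactant at its lowest located minimum at ωB97M-V/def2-TZVP//B3LYP-D3(BJ)/def2-SVP in the gas phase.

Now take the same saddle point through one kind of energy at a time. At the first stop the step carries a barrier of 36.3 kcal/mol in electronic energy with zero-point energy above the reactant at its lowest located minimum at ωB97M-V/def2-TZVP//B3LYP-D3(BJ)/def2-SVP in the gas phase. Going from electronic energy to electronic energy with zero-point energy at B3LYP-D3(BJ)/def2-SVP in the gas phase lowers the barrier, counted from the reactant at its lowest located minimum, by 1.5 kcal/mol.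

The enthalpy of activation is the heat taken up in going from the reactant to the saddle point at constant pressure. For this step the figure is a barrier of 36.2 kcal/mol in enthalpy above the reactant at its lowest located minimum at ωB97M-V/def2-TZVP//B3LYP-D3(BJ)/def2-SVP in the gas phase. Going from electronic energy to enthalpy at B3LYP-D3(BJ)/def2-SVP in the gas phase lowers the barrier, counted from the reactant at its lowest located minimum, by 1.6 kcal/mol.

The next stop gives the step a barrier of 37.2 kcal/mol in free energy (harmonic, 1 atm) above the reactant at its lowest located minimum at ωB97M-V/def2-TZVP//B3LYP-D3(BJ)/def2-SVP in the gas phase. Going from electronic energy to free energy (harmonic, 1 atm) at B3LYP-D3(BJ)/def2-SVP in the gas phase moves the barrier, counted from the reactant at its lowest located minimum, by 0.6 kcal/mol, which counts as about the same.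

What about the treatment of the low modes? That treatment gives a barrier of 36.8 kcal/mol in free energy (low modes after Grimme, 1 atm) above the reactant at its lowest located minimum at ωB97M-V/def2-TZVP//B3LYP-D3(BJ)/def2-SVP in the gas phase.

The standard state is the last setting to change. With harmonic modes the step has a barrier of 37.2 kcal/mol in free energy (harmonic, 1 M) above the reactant at its lowest located minimum at ωB97M-V/def2-TZVP//B3LYP-D3(BJ)/def2-SVP in the gas phase. With the low modes treated after Grimme it has a barrier of 36.8 kcal/mol in free energy (low modes after Grimme, 1 M) above the reactant at its lowest located minimum at ωB97M-V/def2-TZVP//B3LYP-D3(BJ)/def2-SVP in the gas phase. Going from electronic energy to free energy (harmonic, 1 M) at B3LYP-D3(BJ)/def2-SVP in the gas phase moves the barrier, counted from the reactant at its lowest located minimum, by 0.6 kcal/mol, which counts as about the same.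

That leaves the starting point of the count. The path has a minimum of its own at the reactant end, and from there the step has a barrier of 38.0 kcal/mol in electronic energy above the minimum at the reactant end of the path at ωB97M-V/def2-TZVP//B3LYP-D3(BJ)/def2-SVP in the gas phase.

Where does the step lead? The step has a reaction energy of -3.8 kcal/mol in electronic energy between the minima at the two ends of the path at B3LYP-D3(BJ)/def2-SVP in the gas phase. It also has a reaction energy of -7.5 kcal/mol in electronic energy between the minima at the two ends of the path at ωB97M-V/def2-TZVP//B3LYP-D3(BJ)/def2-SVP in the gas phase.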